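`S(=O)(=O)(N[CH:4][C@@H]1C=C[C@H](CC1)O)c1ccc(cc1)-c1ccc(cc1)OC.C(#N)[CH:2]=[CH2:5]`

Two bonds need watching, C4-C5 and C5-C2, in `S(=O)(=O)(N[CH:4][C@@H]1C=C[C@H](CC1)O)c1ccc(cc1)-c1ccc(cc1)OC.C(#N)[CH:2]=[CH2:5]>>C(#N)[CH:2][CH2:5][C@H:4](NS(c1ccc(-c2ccc(cc2)OC)cc1)(=O)=O)[C@@H]1C=C[C@H](CC1)O`. C4-C5 forms, C5-C2 falls to a single bond, and the drawing shows no bond that breaks. What sits on the reacting atoms? C4 is the radical carbon of the substrate; it carries one hydrogen, the sulfonamide nitrogen and a ring carbon. That ring has six members, one carbon-carbon double bond and a hydroxyl group. In the acrylonitrile, C5 is the methylene end of the double bond, and C2 carries the cyano group. In the product, C2 is the radical carbon, next to that cyano group. The drawing shows an attack of a carbon radical on an alkene with an acceptor group.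

What has to be known next? How close do C4 and C5 stand at the transition state, and what length does C5-C2 have there? The computed structure has C4-C5 at 2.29 Å at the transition state, beside C5-C2 of length 1.36 Å in the transition structure. A length means little alone, so what do the structures on either side show? The acrylonitrile has C5-C2 of length 1.33 Å at the reactant end. Opposite it stand C5-C2 at 1.49 Å at the path's product end and C4-C5 at 1.54 Å at the path's product end.

Lengths are one thing, energy another. How high does the barrier lie? For the energies, gas-phase electronic energy is meant, measured from the two partners' complex. The neural network potential OrbMol v2 produced energies and structures. The computation gives a barrier that comes to 9.1 kcal/mol. And where does the step come out? Its balance is a -19.7 kcal/mol reaction energy from the first minimum to the last. The barrier counts from a single arrangement and conformer of the partners, and a lower one may exist. The potential imitates ωB97M-V in def2-TZVPD.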